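Start with the ring in which the bonds change: at the saddle point of this step, the reacting atoms form a ring of five atoms, and you can read the step as drawn here: `C[S@@:2](=[O:4])[S:6][CH:5](C1OCCO1)C1OCCO1>>C[S:2][OH:4].C1COC([C:5](C2OCCO2)=[S:6])O1`. Walk round that ring and you meet C5, S6, S2, O4 and H5.

What do you see on the left? S2 carries a methyl group and O4, and it is joined to S6. C5 carries H5 and two rings of five atoms, each with two oxygens, and those rings look the same on both sides of the arrow.

Which bonds have to change? On the left H5 is bonded to C5, on the right to O4, so H5-C5 breaks and H5-O4 forms. S6-S2 breaks in the same step. C5-S6 rises to a double bond, and S2-O4 drops to a single bond. The step drawn here, read from left to right, is a syn elimination of a thiosulfinate over five centres, giving a thiocarbonyl compound and a sulfenic acid.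

The saddle point and the minima on both sides were optimised at B3LYP-D3(BJ)/def2-SVP, and every other level you meet today is a single point on those geometries. So what does each level give for this one saddle point? And how far does each number stand from the one at the geometry's own level?

For what comes next, energies are given in electronic energy at B3LYP-D3(BJ)/def2-SVP in the gas phase and a barrier is counted from the reactant at its lowest located minimum, unless something else is named. Your starting point is a barrier of 16.5 kcal/mol at B3LYP-D3(BJ)/def2-SVP in the gas phase, in electronic energy, above the reactant at its lowest located minimum. A first single point brings a barrier of 20.0 kcal/mol at B3LYP-D3(BJ)/6-31G(d)//B3LYP-D3(BJ)/def2-SVP in the gas phase, in electronic energy, above the reactant at its lowest located minimum. A second one brings a barrier of 23.8 kcal/mol at PBE0-D3(BJ)/def2-TZVP//B3LYP-D3(BJ)/def2-SVP in the gas phase, in electronic energy, above the reactant at its lowest located minimum. The third yields a barrier of 21.1 kcal/mol at ωB97X-D/6-311+G(d,p)//B3LYP-D3(BJ)/def2-SVP in the gas phase, in electronic energy, above the reactant at its lowest located minimum.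

What about the two ends of the step? Take the levels in the same order. The calculation starts you with a reaction energy of 23.8 kcal/mol at B3LYP-D3(BJ)/def2-SVP in the gas phase, in electronic energy, between the separate, relaxed molecules of the two sides. Next comes a reaction energy of 24.3 kcal/mol at B3LYP-D3(BJ)/6-31G(d)//B3LYP-D3(BJ)/def2-SVP in the gas phase, in electronic energy, between the separate, relaxed molecules of the two sides. The second single point brings a reaction energy of 31.2 kcal/mol at PBE0-D3(BJ)/def2-TZVP//B3LYP-D3(BJ)/def2-SVP in the gas phase, in electronic energy, between the separate, relaxed molecules of the two sides. The third yields a reaction energy of 16.7 kcal/mol at ωB97X-D/6-311+G(d,p)//B3LYP-D3(BJ)/def2-SVP in the gas phase, in electronic energy, between the separate, relaxed molecules of the two sides.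

Now back to the saddle point, and to the distance of each barrier from your starting point. With the first single point, in electronic energy in the gas phase, the change from B3LYP-D3(BJ)/def2-SVP to B3LYP-D3(BJ)/6-31G(d)//B3LYP-D3(BJ)/def2-SVP raises the barrier, counted from the reactant at its lowest located minimum, by 3.5 kcal/mol. With the second, in electronic energy in the gas phase, the change from B3LYP-D3(BJ)/def2-SVP to PBE0-D3(BJ)/def2-TZVP//B3LYP-D3(BJ)/def2-SVP raises the barrier, counted from the reactant at its lowest located minimum, by 7.3 kcal/mol. With the third, in electronic energy in the gas phase, the change from B3LYP-D3(BJ)/def2-SVP to ωB97X-D/6-311+G(d,p)//B3LYP-D3(BJ)/def2-SVP raises the barrier, counted from the reactant at its lowest located minimum, by 4.6 kcal/mol. Outside that comparison, ωB97M-V/def2-TZVP, which benchmarks usually find more accurate, gives this step a barrier of 27.1 kcal/mol and a reaction energy of +26.2 kcal/mol on the same geometries.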